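`CC(=O)[N-:9]/[N+:7](C)=[N:4]/C.C1CC1[CH:2]=[CH2:1]`

Which bonds are made and which are broken, among N4-C1, N9-C2, N4-N7 and C1-C2, in the step `CC(=O)[N-:9]/[N+:7](C)=[N:4]/C.C1CC1[CH:2]=[CH2:1]>>CC(=O)[N:9]1[N:7](C)[N:4](C)[CH2:1][C@@H:2]1C1CC1`?

As drawn, from left to right, this step is a 1,3-dipolar cycloaddition of an azimine to an alkene.

N4-C1 is a new bond and N9-C2 is a new bond, so two bonds form, each joining a nitrogen of the azimine to a carbon of the alkene. N4-N7 drops to a single bond, and C1-C2 drops to a single bond.

What are the two molecules on the left? The azimine is an open chain of three nitrogens. N9 at one end bears the acetyl group and the formal negative charge. N7 in the middle bears a methyl group and the formal positive charge. N4 at the other end bears a methyl group and is double-bonded to N7. The alkene has a cyclopropyl group and one hydrogen on C2, and C1 is a methylene end with two hydrogens.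

What stands on the right? The product is a neutral molecule with a five-membered ring of three nitrogens and two carbons. C1 is now a methylene group between N4 and C2. C2 carries the cyclopropyl group and one hydrogen, and it is drawn with a defined configuration. N9 and N7 carry no formal charge in the product.

Only the level of the energy changes: the geometries are those of B3LYP-D3(BJ)/def2-SVP; reaction energies are differences between the separate, relaxed molecules of the two sides; all energies are electronic energies in the gas phase.

This step's reaction energy is -42.4 kcal/mol at B3LYP/def2-SVP and -51.8 kcal/mol at B3LYP-D3(BJ)/def2-SVP, a shift of -9.4 kcal/mol.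

Within the class, over 232 counted steps, the median shift is -9.4 kcal/mol and eight of ten fall between -10.9 kcal/mol and -7.8 kcal/mol; this step, one of those counted, lies inside that span.

For a further step of this class, its reaction energy at B3LYP/def2-SVP less 9.4 kcal/mol stands for the one at B3LYP-D3(BJ)/def2-SVP, with a margin of 1.6 kcal/mol, that span's farthest reach from its median; the margin tells how well the one level can stand in for the other in this class, not how accurate either is.

Worked on this step, -42.4 kcal/mol less 9.4 kcal/mol makes -51.8 kcal/mol: the value at B3LYP-D3(BJ)/def2-SVP, to the tenth.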